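`C[Si](C)(C)C[C:5]1=[CH:4][C@H:6]2O[C@@H:9]1[CH:8]=[CH:3]2`

The bonds to look at are C6-C4 and C9-C5: `C[Si](C)(C)C[C:5]1=[CH:4][C@H:6]2O[C@@H:9]1[CH:8]=[CH:3]2>>C[Si](C)(C)C[C:5]#[CH:4].o1[cH:6][cH:3][cH:8][cH:9]1`. The step drawn here, read from left to right, is a retro-Diels-Alder loss of an alkyne from a 7-oxanorbornadiene to a furan.

The reactant, `C[Si](C)(C)C[C:5]1=[CH:4][C@@H:6]2[CH:3]=[CH:8][C@H:9]1O2`, is a bicycle: a six-membered carbon ring with one oxygen bridging across it. C6 and C9 are the bridgehead carbons, each bonded to that oxygen and each carrying one hydrogen. Two carbon bridges run between them, C4 and C5 on one side, C3 and C8 on the other, and each of these pairs is drawn with a double bond. C5 carries the only substituent, a methylene bearing a trimethylsilyl group, while C4, C3 and C8 carry one hydrogen each.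

One product is `[CH:4]#[C:5]C[Si](C)(C)C`, a terminal alkyne with C4 at its end. The other is furan, `c1ccoc1`, a five-membered ring of one oxygen and four carbons.

C6-C4 breaks and C9-C5 breaks, and these two cuts free the C5-C4 unit from the bicycle. No bond between atoms that were apart in the reactant appears on the product side. C5-C4 rises to a triple bond. In the furan as drawn, C6-C3 rises to a double bond, C8-C9 rises to a double bond, and C3-C8 drops to a single bond.

Each reaction energy is taken between the separate, relaxed molecules of the two sides; only the level of the energy changes: the geometries are those of B3LYP-D3(BJ)/def2-SVP; electronic energies in the gas phase are used throughout. From B3LYP/def2-SVP to B3LYP-D3(BJ)/def2-SVP this step's reaction energy goes from 2.9 kcal/mol to 11.1 kcal/mol: the reaction energy shifts by +8.2 kcal/mol. Among the 242 steps counted for this class, the median shift is +7.0 kcal/mol, with eight of ten between +5.5 kcal/mol and +10.2 kcal/mol; this step is among those counted and lies inside that span. On a further step of the class, its reaction energy at B3LYP/def2-SVP plus 7.0 kcal/mol stands for the one at B3LYP-D3(BJ)/def2-SVP, allowing 3.2 kcal/mol, as far as that span reaches from the median; what the margin covers is the shift's spread among the counted steps, not the error of either level. Worked on this step, 2.9 kcal/mol plus 7.0 kcal/mol makes 9.9 kcal/mol; at B3LYP-D3(BJ)/def2-SVP the calculation gives 11.1 kcal/mol, 1.2 kcal/mol away, inside the margin.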